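`C/[CH:3]=[CH:8]/[CH:1]=[CH:6]/Cl.C[N:4]=[O:2]`

What becomes of the atoms of a chlorine-bearing diene and a methyl-bearing heterodienophile when the two join into one molecule?

The ring of atoms in which the bonds change consists of C3, C8, C1, C6, O2 and N4, six atoms in all, in the reaction `C/[CH:3]=[CH:8]/[CH:1]=[CH:6]/Cl.C[N:4]=[O:2]>>C[C@@H:3]1[CH:8]=[CH:1][C@H:6](Cl)[O:2][N:4]1C`. As drawn, from left to right, this step is a hetero-Diels-Alder reaction of a diene with a heterodienophile.

On the left stand two molecules. `C/[CH:3]=[CH:8]/[CH:1]=[CH:6]/Cl` is the diene, a chain of four carbons, C3, C8, C1 and C6, with its double bonds at C3-C8 and C1-C6. `C[N:4]=[O:2]` is the heterodienophile, with a double bond between nitrogen N4 and oxygen O2. On the right stands one molecule, `C[C@@H:3]1[CH:8]=[CH:1][C@H:6](Cl)[O:2][N:4]1C`, whose ring holds four carbons, one nitrogen and one oxygen. The new bonds on the product side are C3-N4 and C6-O2. C3-C8 drops to a single bond, C1-C6 drops to a single bond, and N4-O2 drops to a single bond. C8-C1 rises to a double bond. C3 and N4 each bear a methyl group, and C6 bears a chlorine atom. C3 and C6 are drawn as stereocentres in the product.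

Geometries, harmonic frequencies and energies are all computed at B3LYP-D3(BJ)/def2-SVP in the gas phase; both reaction energies are differences between the separate, relaxed molecules of the two sides, product side less reactant side; throughout this class two molecules become one. A correction of +5.6 kcal/mol leads from this step's reaction energy of -37.7 kcal/mol in electronic energy to -32.1 kcal/mol with zero-point energy. Zero-point energy is what vibrations hold even at absolute zero; one molecule made from two has more vibrations than the two had together. Class aside, over 22,029 computed steps in which two molecules become one, none larger than 28 non-hydrogen atoms, the median correction is +4.5 kcal/mol, four in five from +3.4 kcal/mol to +5.6 kcal/mol; for a similar step of a class not counted here: add 4.5 kcal/mol to its electronic reaction energy; margin 1.1 kcal/mol. That count is mostly of cycloadditions, though, and a whole class of any kind can lie outside its margin. The 648 steps counted for this class have their median correction at +5.0 kcal/mol, and four in five of the corrections lie between +3.4 kcal/mol and +5.7 kcal/mol; this step's own correction lies inside that range. The reaction energy with zero-point energy of a further step of this class is estimated by its electronic reaction energy plus 5.0 kcal/mol, the margin being 1.6 kcal/mol, that range's farthest reach from its median; such a margin covers the correction alone and says nothing of how accurate either reaction energy is. Here the rule by the count of molecules yields -33.2 kcal/mol and the calculation -32.1 kcal/mol: a gap of 1.1 kcal/mol, inside that rule's margin of 1.1 kcal/mol. By the class's rule the estimate is -37.7 kcal/mol plus 5.0 kcal/mol, or -32.7 kcal/mol: a gap of 0.6 kcal/mol to the computed -32.1 kcal/mol, inside that rule's margin of 1.6 kcal/mol; the nearer estimate is the class's.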